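`c1ccc([CH2:2]/[CH:6]=[CH:7]\[CH:10]=[CH:8]/[CH:9]=[CH2:1])nc1>>c1ccc(/[CH:2]=[CH:6]/[CH:7]=[CH:10]\[CH:8]=[CH:9]/[CH3:1])nc1`

`C1CC([CH2:2]/[CH:6]=[CH:7]\[CH:10]=[CH:8]/[CH:9]=[CH2:1])C1>>C1CC(/[CH:2]=[CH:6]/[CH:7]=[CH:10]\[CH:8]=[CH:9]/[CH3:1])C1`

As drawn, from left to right, either reaction is a [1,7]-sigmatropic hydrogen shift.

Note to self: one thing differs between the two structures, the group on C2, which is a 2-pyridyl ring in the 2-pyridyl member and a cyclobutyl ring in the cyclobutyl member. The 2-pyridyl group is a six-membered ring with one nitrogen, joined to C2 through the ring carbon next to that nitrogen. The cyclobutyl group is a saturated four-membered ring of carbons, joined to C2 through one of them. Each reactant carries its group on an open chain of seven carbons; read along the chain, they run C2, C6, C7, C10, C8, C9, C1. C2 is a methylene carbon holding H2, and C1 is the methylene end of the chain. In both members the H2-C2 bond breaks and the H2-C1 bond forms. Each of C2-C6, C7-C10 and C8-C9 rises to a double bond. Each of C6-C7, C10-C8 and C9-C1 drops to a single bond. So the changed group sits directly on C2, the atom that loses its bond to H2. Each product ends in a methyl group at C1, which now holds the former H2, and its other end is the doubly bonded C2 with the group on it.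

Each structure is optimised at B3LYP-D3(BJ)/def2-SVP, and the harmonic frequencies are computed on it at the same level; a barrier means, for both members, the height above the reactant at its lowest located minimum; two barriers that lie 1.0 kcal/mol or less apart count as too close to call; the level B3LYP-D3(BJ)/def2-SVP and the gas phase hold for every barrier here; for the free energies every molecule counts as an ideal gas at 1 atm and 298.15 K. The barriers in electronic energy are 17.2 kcal/mol for the 2-pyridyl member and 20.7 kcal/mol for the cyclobutyl member; between the two lies a gap of 3.5 kcal/mol, the 2-pyridyl member being the lower. In free energy one finds a barrier of 16.5 kcal/mol for the 2-pyridyl member and of 19.9 kcal/mol for the cyclobutyl member, a gap of 3.4 kcal/mol with the 2-pyridyl member as the lower. From electronic energy to free energy the 2-pyridyl member's barrier moves by -0.7 kcal/mol and the cyclobutyl member's by -0.8 kcal/mol: the gap (the cyclobutyl member's barrier less the 2-pyridyl member's) goes from +3.5 kcal/mol to +3.4 kcal/mol and so moves by 0.1 kcal/mol. Across 164 counted pairs of 66 reactions in this class, a gap moves by 0.3 kcal/mol in the median where a barrier moves by 0.7 kcal/mol (sizes alone), and by 0.7 kcal/mol or less in eight pairs of ten; the order that is called in electronic energy, in 102 pairs, stands in free energy in 79, is turned round in none and is too close to call in 23; the count holds this pair too. When a further pair of the class is taken up, carry the gap over from electronic energy to free energy unchanged and allow 0.7 kcal/mol, which covers eight cases of ten; a barrier by itself moves by 0.7 kcal/mol in the median, at least twice as far as a gap (0.3 kcal/mol); what is counted is how the change of the kind of energy carries through a pair, not the error of the harmonic treatment. The gap of this pair moves by 0.1 kcal/mol, which lies within the 0.7 kcal/mol of eight in ten; and the order stands: the lower barrier is the 2-pyridyl member's in electronic energy and in free energy.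

How often such an estimate holds was counted on some computed cases of the class; for further cases it may hold less often.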